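Let us begin with what the forecaster had in front of it: the structures, the bonds that change, the level and the medium, and no number of the calculation. It saw no geometry of a saddle point and no energy. We write the step on the board: `c1ccc([N+:4](=[CH2:1])[O-:2])cc1.c1cc([C:9]#[CH:7])ccn1>>c1ccc([N:4]2[CH2:1][CH:7]=[C:9](c3ccncc3)[O:2]2)cc1`

The step drawn here, read from left to right, is a 1,3-dipolar cycloaddition of a nitrone to an alkyne. Partner A is `[CH2:1]=[N+:4]([O-:2])c1ccccc1`, which bears C1, O2 and N4, and partner B is `[CH:7]#[C:9]c1ccncc1`, which bears C7 and C9. C1 is the methylene end of partner A and O2 is its oxygen, while N4 between them carries the phenyl group. C7 is the terminal carbon of the alkyne and C9 is the internal one, bearing the pyridine ring. The new bonds are C1-C7 and O2-C9, so a five-membered ring closes through N4.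

Now the forecaster's reasoning, as it ran from those drawings. The forecaster reasoned that the linear triple bond would have to bend and that the phenyl group on nitrogen would add to the distortion cost. Against that, the pyridine ring was expected to lower the unoccupied level of the alkyne and improve the orbital match with the nitrone. The forecaster guessed a figure for the barrier from the complex on that balance. It reasoned that the carbon-carbon bond would run ahead, since the terminal alkyne carbon would be exposed and the nitrone carbon would be the softer terminus. The oxygen terminus, in fact the more nucleophilic end of a nitrone, was mistakenly thought to be less nucleophilic toward the aryl-bearing C9, so on that premise O2-C9 should lag. The forecaster guessed C1-C7 to be the shorter forming bond at the transition state and O2-C9 the longer. It pictured that transition state as central, midway along the path.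

Now we turn to the calculation, which locates a saddle point with a single imaginary frequency of 367i cm-1. We look at how the two termini move. C1-C7 makes up 80% of the stretching of the two forming bonds in the imaginary mode, and O2-C9 makes up 20% of the stretching of the two forming bonds in the imaginary mode.

The carbon-carbon contact in the optimised structure comes to a C1-C7 distance of 2.15 Å at the transition state. The forecast of 2.20 Å for C1-C7 came out 0.05 Å too long, which counts as a hit. Across the other terminus we read an O2-C9 distance of 2.34 Å. The forecast of 2.45 Å for O2-C9 came out 0.11 Å too long, which counts as a hit. In the closed ring the two bonds stand at a C1-C7 distance of 1.50 Å at the product end of the path and an O2-C9 distance of 1.37 Å.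

Distances alone leave us wanting a measure of the electrons shared, and for this by bond order is meant the Wiberg bond order in the IAO basis, by charge the IAO charge, at B3LYP-D3(BJ)/def2-SVP. The two new bonds carry a bond order of 0.36 for C1-C7 at the transition state and a bond order of 0.20 for O2-C9. The bonds of the old framework carry a bond order of 1.36 for C1-N4, a bond order of 2.49 for C7-C9 and a bond order of 1.26 for N4-O2. Put as progress, C1-C7 stands at 35% of its change in bond order, and O2-C9 stands at 19% of its change in bond order. The two forming bonds have made 27% of their change in bond order on average. The blind forecast that the transition state would be central does not hold: the saddle point is early. The path has a single stage.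

That leaves the energy, and we fix the convention on the board: energies are given in electronic energy at ωB97M-V/def2-TZVP//B3LYP-D3(BJ)/def2-SVP in the gas phase and a barrier is counted from the complex of the two partners, unless something else is named. For the step as a whole we write down a reaction energy of -48.5 kcal/mol at ωB97M-V/def2-TZVP//B3LYP-D3(BJ)/def2-SVP in the gas phase, in electronic energy, between the minima at the two ends of the path.

We move on to the cost of reshaping the partners: the electronic distortion energy of partner A at B3LYP-D3(BJ)/def2-SVP in the gas phase, 8.3 kcal/mol, and that of partner B, 7.4 kcal/mol, are about the same. Against this stands an electronic interaction energy of -12.9 kcal/mol between the two distorted partners at the transition state at B3LYP-D3(BJ)/def2-SVP in the gas phase. Counted from the separated molecules, the calculation has a barrier of 2.7 kcal/mol at B3LYP-D3(BJ)/def2-SVP in the gas phase, in electronic energy, above the separated molecules. Counted from the complex, the step needs a barrier of 15.0 kcal/mol at ωB97M-V/def2-TZVP//B3LYP-D3(BJ)/def2-SVP in the gas phase, in electronic energy, above the complex of the two partners. The blind forecast of 17.5 kcal/mol for the barrier in electronic energy above the complex of the two partners at ωB97M-V/def2-TZVP//B3LYP-D3(BJ)/def2-SVP in the gas phase came out 2.5 kcal/mol too high.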